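The forecaster saw the structures, the bonds that change, the level and the medium. It saw no number from the calculation. No length, no energy and no charge. So I start where it started, with the drawing: `CO[B:8](OC)[C@H:9]1[CH:6]=[CH:3][CH:5]=[C:7]1Cl>>CO[B:8](OC)[C@@H:6]1[CH:9]=[C:7](Cl)[CH:5]=[CH:3]1`.

As drawn, from left to right, this step is a [1,5]-sigmatropic shift of a boryl group around a cyclopentadiene ring.

I read the drawing step by step. The ring has five carbons. C9 carries the boron, a hydrogen and two ring bonds. Each of the two oxygens on boron carries a methyl group. The chlorine stands on C7, and C7 is the ring neighbour of C9. C6 is the other ring neighbour of C9. B8-C9 breaks and B8-C6 forms. The boron therefore moves to the adjacent carbon. The drawn double bonds move as well. C6-C3 drops to a single bond, and so does C5-C7. C3-C5 rises to a double bond, and so does C9-C7. That much anyone can read.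

Now the forecaster's reasoning. The forecaster pictured a bridged transition state. It reasoned that the empty orbital on boron would reach C9 and C6 at once. The forecaster reasoned that the two methoxy groups would donate lone-pair density into that orbital and weaken the bridge. It expected this to raise the barrier relative to the most fluxional cases. The chlorine on C7 should withdraw some density from the diene and nudge the barrier up a little. The forecaster expected boron to sit almost equidistant from C9 and C6. It expected both bonds to be stretched well beyond a normal single bond. It also expected them to stay far shorter than a non-bonded contact. It thought B8-C9 should be marginally the shorter, since the leaving carbon would still hold more of the bonding. The forecaster concluded that nearly equal partial bonds and nearly degenerate ends would make the transition state central.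

I go to the computed structures now. I take the two ends of the path. The path opens with B8-C9 at 1.60 Å at the reactant end of the path and ends with B8-C6 at 1.60 Å at the product end of the path.

What about the bond being made? The saddle point shows B8-C6 at 1.80 Å at the transition state. The forecast of 2.17 Å for B8-C6 came out 0.37 Å too long.

Then the bond being broken. The same structure has B8-C9 at 1.80 Å. The forecast of 2.10 Å for B8-C9 came out 0.30 Å too long. I set the two side by side: B8-C6 at the transition state, 1.80 Å, and B8-C9, 1.80 Å, are about the same.

Lengths are one measure, and I want a second. For that, by bond order is meant the Wiberg bond order in the IAO basis, by charge the IAO charge, at B3LYP-D3(BJ)/def2-SVP. The saddle point carries a B8-C6 bond order of 0.49 at the transition state and a B8-C9 bond order of 0.49.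

Where does the ring stand? The calculation has a C9-C7 bond order of 1.29 and a C3-C5 bond order of 1.45. Beside them stand a C6-C3 bond order of 1.31 and a C5-C7 bond order of 1.41.

How far have the two boron bonds come? B8-C6 has covered 54% of the way to its product bond order. B8-C9 has covered 46% of the way to its product bond order. On average the two forming and breaking bonds stand at 50% of their change in bond order. Beside that figure I note a synchronicity of 0.93 at the transition state. The path runs in one stage. The blind forecast that the transition state would be central holds: the saddle point is central.

Next I check the charges, atom by atom. Boron goes from a charge of 0.51 e on B8 at the reactant end of the path to a charge of 0.50 e on B8 at the transition state. The carbon losing boron goes from a charge of -0.27 e on C9 at the reactant end of the path to a charge of -0.22 e on C9 at the transition state. The carbon receiving it goes from a charge of -0.15 e on C6 at the reactant end of the path to a charge of -0.21 e on C6 at the transition state.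

Now the energy. The setting, unless another is named: electronic energy with zero-point energy, ωB97X-D/def2-SVP//B3LYP-D3(BJ)/def2-SVP, the gas phase, with a barrier measured from the reactant at its lowest located minimum. Across the whole step the calculation has a -1.1 kcal/mol reaction energy between the reactant and the product, each at its lowest located minimum, in electronic energy with zero-point energy at ωB97X-D/def2-SVP//B3LYP-D3(BJ)/def2-SVP in the gas phase.

What does a surrounding medium do? At B3LYP-D3(BJ)/def2-SVP, in electronic energy, the SMD (solvation model based on density) continuum model of toluene in place of the gas phase moves the barrier, counted from the reactant at its lowest located minimum, by 0.4 kcal/mol: the two values count as about the same. At B3LYP-D3(BJ)/def2-SVP, in electronic energy, the SMD (solvation model based on density) continuum model of acetonitrile in place of the gas phase moves the barrier, counted from the reactant at its lowest located minimum, by 0.8 kcal/mol: the two values count as about the same.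

I am left with the climb itself. In the calculation, keeping the structures of the saddle point and of the minima on both sides as B3LYP-D3(BJ)/def2-SVP gave them, the barrier in electronic energy with zero-point energy above the reactant at its lowest located minimum in the gas phase is 14.0 kcal/mol at B3LYP-D3(BJ)/def2-SVP, 13.3 kcal/mol at B3LYP/6-31G(d), 10.8 kcal/mol at PBE0-D3(BJ)/def2-SVP, 10.7 kcal/mol at PBE0-D3(BJ)/def2-TZVP and 13.2 kcal/mol at ωB97X-D/def2-SVP. The blind forecast of 16.0 kcal/mol for the barrier in electronic energy with zero-point energy above the reactant at its lowest located minimum at ωB97X-D/def2-SVP//B3LYP-D3(BJ)/def2-SVP in the gas phase came out 2.8 kcal/mol too high.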